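`Clc1ccccc1C[S@@H+:8][SiH2-:5]`

Si5-H8 has to be made and S8-H8 has to be broken in `Clc1ccccc1C[S@@H+:8][SiH2-:5]>>Clc1ccccc1C[S:8][SiH3:5]`. As drawn, from left to right, this step is a shift of a hydrogen from sulfur to silicon in the Lewis adduct of a silylene with a single thiol molecule, the second half of the insertion into the S-H bond, computed in the gas phase.

The reactant is one molecule that carries two opposite formal charges on neighbouring atoms, and its net charge is zero. S8 is the positive centre, a sulfur with three bonds: one to Si5, one to H8 and one to a methylene carbon. Si5 is the negative centre, a silicon that bears two hydrogens and has S8 as its only other neighbour. H8 is the one hydrogen on sulfur. The methylene group joins S8 to a six-membered benzene ring, and chlorine stands on the ring carbon next to the one that holds the methylene group. The atom that has to take up H8 is directly bonded to the atom that holds it, so the reacting atoms S8, Si5 and H8 all lie in one small unit at the end of the methylene arm. What is new in the product is the Si5-H8 bond: Si5 now bears three hydrogens, S8 bears none and has just two neighbours, Si5 and the methylene carbon, and both atoms are free of formal charge.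

In this class one molecule passes through the saddle point; its barriers here are measured from the reactant at its lowest located minimum, at B3LYP-D3(BJ)/def2-SVP, on that level's own geometries and harmonic frequencies, the gas ideal at 1 atm, 298.15 K. Three terms lead from the electronic barrier to the free energy of activation: zero-point energy, thermal enthalpy, and minus the temperature times the entropy, each as a change. In electronic energy the barrier is 17.3 kcal/mol, in free energy 15.0 kcal/mol: this step's correction comes to -2.3 kcal/mol. 141 steps of the class are counted: their median correction is -2.2 kcal/mol, and four of five run from -2.8 kcal/mol to -1.7 kcal/mol; this step's correction lies inside that range. With 2.2 kcal/mol taken off, the electronic barrier met the barrier in free energy within 0.6 kcal/mol in at least four of five counted steps; the same serves for a further step of the class. Checked on this step itself: 15.1 kcal/mol from the rule, 15.0 kcal/mol from the calculation, a distance of 0.1 kcal/mol, inside the margin.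

How often such an estimate holds was counted on some computed cases of the class; for further cases it may hold less often.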